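What could a forecaster see here? It could see the drawn structures and the bonds that change, and it could see no energy, no distance and no orbital. The step is `[N-:5]=[N+:4]=[O:2].CC(C)(C)[CH:9]=[CH2:8]>>CC(C)(C)[C@H:9]1[N:5]=[N:4][O:2][CH2:8]1`. The step drawn here, read from left to right, is a 1,3-dipolar cycloaddition of nitrous oxide to an alkene. Partner A is `[N-:5]=[N+:4]=[O:2]`, which bears O2, N4 and N5, and partner B is `[CH2:8]=[CH:9]C(C)(C)C`, which bears C8 and C9. In partner A the atoms O2, N4 and N5 form a chain, and in partner B a double bond joins C8 to C9, with the tert-butyl group on C9. O2-C8 and N5-C9 form and close a ring of five atoms, and C8-C9 and O2-N4 drop to single bonds.

Three things have to be known: how high the climb is, how long the two forming bonds are at the saddle point, and where on the path that point stands.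

The forecaster reasoned that nitrous oxide would be a reluctant partner. It reasoned that the linear molecule would be strongly bound, would have a wide gap between its frontier orbitals and would have to bend to reach the ring. The alkene should donate electrons only weakly, and the frontier-orbital match should be poor. The forecaster inferred from this a hard climb above the complex. The forecaster argued that N5 would be the more nucleophilic end of the chain and would carry the larger orbital coefficient, a premise that is probably mistaken, since in nitrous oxide the oxygen is usually taken as the nucleophilic end, with the larger HOMO coefficient. On the forecaster's premise, N5-C9 should stand at the shorter distance at the transition state, even with the tert-butyl group pushing that nitrogen somewhat outward. The oxygen end should stay long, since O2 should be reluctant to give up its bonding to N4. The forecaster reasoned that the step would be only moderately exothermic, and it concluded that the transition state would be central.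

Is there a single barrier to ask about? In the calculation the path runs in one stage, with a single imaginary frequency of 441i cm-1.

How high is that barrier? Unless the sentence names something else, read every energy as electronic energy at ωB97M-V/def2-TZVP on geometries from B3LYP-D3(BJ)/def2-SVP in the gas phase and every barrier as measured from the complex of the two partners. On the geometries optimised at B3LYP-D3(BJ)/def2-SVP, the saddle point's and those of the minima on both sides, the barrier in electronic energy above the complex of the two partners in the gas phase comes to 27.4 kcal/mol at B3LYP-D3(BJ)/def2-SVP, 31.0 kcal/mol at M06-2X/6-311+G(d,p), 29.3 kcal/mol at M06-2X/6-31G(d), 28.9 kcal/mol at PBE0-D3(BJ)/def2-TZVP and 31.5 kcal/mol at ωB97M-V/def2-TZVP. The blind forecast of 28.0 kcal/mol for the barrier in electronic energy above the complex of the two partners at ωB97M-V/def2-TZVP//B3LYP-D3(BJ)/def2-SVP in the gas phase lies 3.5 kcal/mol under the calculated value.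

And what lies beyond the saddle point? Past it comes a reaction energy of -11.0 kcal/mol between the minima at the two ends of the path, in electronic energy at ωB97M-V/def2-TZVP//B3LYP-D3(BJ)/def2-SVP in the gas phase.

What do the frontier orbitals look like? The gap from the HOMO of partner A to the LUMO of partner B at B3LYP-D3(BJ)/def2-SVP, 9.8 eV, is larger than the gap from the HOMO of partner B to the LUMO of partner A at B3LYP-D3(BJ)/def2-SVP, 6.5 eV.

How long are the forming bonds at the saddle point? The optimised structure has N5-C9 at 2.04 Å at the transition state. The forecast of 2.15 Å for N5-C9 is 0.11 Å longer than the calculated value and counts as a hit. The oxygen end has O2-C8 at 2.06 Å. The forecast of 2.35 Å for O2-C8 is 0.29 Å longer than the calculated value.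

What do these distances stand against? Ring closure leaves O2-C8 at 1.44 Å at the product end of the path and N5-C9 at 1.48 Å.

Where on the path does the saddle point stand? That question needs bond orders and charges. By bond order is meant the Wiberg bond order in the IAO basis, by charge the IAO charge, at B3LYP-D3(BJ)/def2-SVP. The saddle point has an O2-C8 bond order of 0.35 at the transition state and an N5-C9 bond order of 0.42. Of the bonds already present, it shows an O2-N4 bond order of 1.39, a C8-C9 bond order of 1.49 and an N5-N4 bond order of 2.09. As for the electrons, partner B has given up 0.16 e of charge at the transition state.

What does the motion over the saddle point involve? O2-C8 makes up 51% of the stretching of the two forming bonds in the imaginary mode, and N5-C9 makes up 49% of the stretching of the two forming bonds in the imaginary mode.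

How far have the forming bonds come? O2-C8 stands at 37% of its change in bond order at the transition state, and N5-C9 stands at 44% of its change in bond order. The two forming bonds have made 40% of their change in bond order on average. The blind forecast that the transition state would be central holds: this is a central transition state.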